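`CC(=O)O[C@H:9]1[S:7][CH:8]=[C:3]1C`

How does changing the group on C9 from isopropoxy to acetoxy alter this ring opening?

Start with what stays the same. Both reactants hold a four-membered ring made of one sulfur atom and three carbon atoms. Here is the acetoxy reaction as drawn: `CC(=O)O[C@H:9]1[S:7][CH:8]=[C:3]1C>>CC(=O)O/[CH:9]=[C:3](\C)[CH:8]=[S:7]`. And here is the isopropoxy reaction, with the same labels: `CC(C)O[C@@H:9]1[C:3](C)=[CH:8][S:7]1>>CC(C)O/[CH:9]=[C:3](\C)[CH:8]=[S:7]`. In each ring, S7 is bonded to C8 and C9, C8 is double-bonded to C3, and C3 carries a methyl group. The drawn change is also shared. S7-C9 breaks, and the ring opens to a chain. S7-C8 rises to a double bond, C3-C9 rises to a double bond, and C8-C3 drops to a single bond.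

Now for what differs. C9 carries an oxygen atom in both reactants, and the difference lies beyond that oxygen. In the acetoxy member it is bonded to a carbonyl carbon bearing a methyl group, and in the isopropoxy member to a carbon bearing two methyl groups. The varied group therefore stands directly on C9, an atom that loses a bond in this step.

That leaves three questions. How high is the barrier with each group? What happens at each transition state to the bond that breaks? Where does each step end?

Take the barrier to begin with. For the energies, the level is ωB97M-V/def2-TZVP//B3LYP-D3(BJ)/def2-SVP in the gas phase, the energies are given in electronic energy and a barrier is counted from the reactant at its lowest located minimum, unless something else is named. Going from the isopropoxy member to the acetoxy member raises the barrier in electronic energy above the reactant at its lowest located minimum at ωB97M-V/def2-TZVP//B3LYP-D3(BJ)/def2-SVP in the gas phase by 7.8 kcal/mol, from 14.4 kcal/mol to 22.2 kcal/mol.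

Next come the two transition states. C9 is one end of S7-C9, the bond to follow here. Bond orders are Wiberg bond orders in the IAO basis, at B3LYP-D3(BJ)/def2-SVP. Following S7-C9 across the two members, the share of its change in bond order that S7-C9 has made at the transition state of the isopropoxy member, 52%, and that at the transition state of the acetoxy member, 51%, are about the same. Looking along the whole path of each member, the transition state is central in both members.

Then there is the end of each step, the open chain. Setting the two products against their reactants, the reaction energy in electronic energy between the reactant and the product, each at its lowest located minimum at ωB97M-V/def2-TZVP//B3LYP-D3(BJ)/def2-SVP in the gas phase for the isopropoxy member, -9.6 kcal/mol, is lower than that for the acetoxy member, -6.0 kcal/mol.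

One more pair remains, the two barriers at the level used for the geometries: the barrier in electronic energy above the reactant at its lowest located minimum at B3LYP-D3(BJ)/def2-SVP in the gas phase for the acetoxy member, 15.5 kcal/mol, is higher than that for the isopropoxy member, 8.8 kcal/mol.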